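`C=CC[N:6]=[N+:5]=[N-:7].C[C:3]#[C:2]c1ncco1`

On the azide side an allyl group sits on N6, with N5 in the middle of the chain and N7 bare at the other end; on the alkyne side a methyl group sits on C3, and an oxazole ring sits on C2, joined through its carbon between the ring nitrogen and the ring oxygen: `C=CC[N:6]=[N+:5]=[N-:7].C[C:3]#[C:2]c1ncco1>>C=CC[n:6]1[n:5][n:7][c:2](-c2ncco2)[c:3]1C`. As drawn, from left to right, this step is a 1,3-dipolar cycloaddition of an azide to an alkyne. The first molecule is allyl azide, its three nitrogens in a chain with a formal positive charge on N5 and a formal negative charge on N7. The second is an internal alkyne: C3 and C2 share a triple bond, and each carries a substituent and no hydrogen. Two bonds form, N6-C3 and N7-C2. What is new in the product is a five-membered triazole ring, and the triple bond C3-C2 of the alkyne becomes one of its ring bonds. C3 now bears the methyl group and N6, C2 bears the oxazole ring and N7, and N6 keeps the allyl group as a ring nitrogen. The formal charges of the azide are gone from the drawing. Counted from the complex of the two partners: electronic energies, gas phase, geometries from B3LYP-D3(BJ)/def2-SVP throughout. 20.2 kcal/mol at B3LYP-D3(BJ)/def2-SVP, 23.5 kcal/mol at ωB97M-V/def2-TZVP: this step's barrier moves by +3.3 kcal/mol between the two. Its class, 34 steps computed alike, has a median of +3.9 kcal/mol for that change, with eight of ten from +3.1 kcal/mol to +5.0 kcal/mol: this step lies inside that span. What carries over to a next step computed alike is the barrier at B3LYP-D3(BJ)/def2-SVP plus the class's median, with an allowance of 1.1 kcal/mol, as an estimate of the barrier at ωB97M-V/def2-TZVP: eight of ten or more of the counted steps lay inside. Left as it stands, this step's 20.2 kcal/mol at B3LYP-D3(BJ)/def2-SVP lies 3.3 kcal/mol from its barrier at ωB97M-V/def2-TZVP; with the median added the sum reads 24.1 kcal/mol and misses by 0.6 kcal/mol: within the allowance. This step is itself among the 34 steps counted.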